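Student: In `[NH:7]=[CH2:2].CC(C)[CH:1]([OH:3])[CH2:4]C>>C[CH2:4][CH2:2][NH2:7].CC(C)[CH:1]=[O:3]`, which bonds change, how far has each come at the saddle point, and how high is the barrier?

Tutor: Look at the drawn structures before anything else. The alcohol `C[CH2:4][CH:1]([OH:3])C(C)C` has C1 at its centre. C1 carries the hydroxyl group, made of O3 and H3, an isopropyl group, and the ethyl group whose methylene carbon is C4. The partner `[CH2:2]=[NH:7]` is as small as an imine can be, with only hydrogens on C2 and N7. In the products `C[CH2:4][CH2:2][NH2:7]` and `CC(C)[CH:1]=[O:3]` the ethyl group sits on C2 and the former H3 sits on N7. Two bonds form, C2-C4 and N7-H3. Two bonds break, C1-C4 and O3-H3. C1-O3 rises to a double bond, and C2-N7 drops to a single bond. At the transition state the reacting atoms form a ring of six atoms.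

What would one expect from the structures alone? The forecaster reasoned that handing a saturated carbon between two carbons should be costly, since C4 would have to keep partial bonds to both C1 and C2 with no low orbital to help. The forecaster judged the hydrogen transfer to be the easy part, because it thought the nitrogen basic and the hydroxyl hydrogen acidic. It reasoned that an oxygen stripped of H3 could push electrons toward C1, and that a protonated N7 would make C2 ready to accept the alkyl group. The hydrogen was therefore expected to be largely handed over at the saddle point, with C2-C4 still long. For the barrier, the forecaster thought the acid-base pairing and the attraction between the partners would bring the cost of an alkyl transfer down somewhat.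

The energies are electronic energies at B3LYP-D3/TZVP in the gas phase, each side as the set optimised it, each molecule on its own: the energies and the saddle point come from the RGD1 data set, which assigned the saddle point to this reaction with a trained classifier and reports no path followed from it at a DFT level. Ours are the bond orders (Wiberg, IAO basis) and the IAO charges, at B3LYP-D3(BJ)/def2-SVP on the set's geometries.

The optimised saddle point has lengths of 2.44 Å for C2-C4 and 1.10 Å for N7-H3 and 2.19 Å for C1-C4 and 1.44 Å for O3-H3 at the transition state. On the new carbon-carbon contact, the forecast of 2.30 Å for C2-C4 came out 0.14 Å too short, which counts as a hit. For the hydroxyl bond, the forecast of 1.45 Å for O3-H3 came out 0.01 Å too long, which counts as a hit. Lengths of different kinds of bond are awkward to set side by side, and bond orders help here: the bond order of N7-H3 at the transition state, 0.65, is larger than that of C2-C4, 0.30, and the bond order of C1-C4 at the transition state, 0.48, is larger than that of O3-H3, 0.24. Now the two bonds set against each other. The blind forecast that O3-H3 would be further along than C2-C4 at the transition state holds: at the transition state, O3-H3 is further along than C2-C4; by the shares of their change, 73% for O3-H3 and 30% for C2-C4. Between these two stands the breaking carbon-carbon bond: C1-C4 stands at 52% of its change in bond order. Over the whole ring, the four forming and breaking bonds have made 56% of their change in bond order on average, and the saddle point is central.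

Only now the energies. The calculation finds a 55.9 kcal/mol barrier above the separate reactants. The blind forecast of 62.0 kcal/mol for the barrier came out 6.1 kcal/mol too high. Comparing the two sides yields a reaction energy of -11.0 kcal/mol. For the way back the result is a reverse barrier of 66.8 kcal/mol above the separate products. A second calculation, at the more reliable ωB97M-V/def2-TZVP//B3LYP-D3(BJ)/def2-SVP and with each molecule at its lowest located minimum, gives this step a forward barrier of 63.8 kcal/mol.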